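`C[CH2:5][CH2:9][NH2:3].N/[N:6]=[CH:4]\O`

Six atoms, C5, C9, N3, H3, N6 and C4, make up the ring in which the bonds change at the saddle point of `C[CH2:5][CH2:9][NH2:3].N/[N:6]=[CH:4]\O>>[NH:3]=[CH2:9].C[CH2:5][CH:4](O)[NH:6]N`. A carbon-carbon bond forms, a hydrogen-nitrogen bond forms, a carbon-carbon bond breaks, a hydrogen-nitrogen bond breaks, a carbon-nitrogen single bond becomes a double bond and a carbon-nitrogen double bond becomes a single bond: this step and the other members of its class, steps that start from two molecules, taken from a public data set and computed anew, share this pattern of bonds. Of a structure only the changing bonds, and which of them have an atom in common, decide on membership; 10 non-hydrogen atoms is the largest member's size.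

One molecule, `C[CH2:5][CH2:9][NH2:3]`, is propylamine, a chain of three carbons that ends in an amino group. Its methyl group stands on C5, C5 is bonded to C9, and C9, a methylene carbon, carries N3, which bears H3 and one further hydrogen. The other molecule, `N/[N:6]=[CH:4]\O`, holds a single carbon-nitrogen double bond, C4-N6. C4 bears a hydroxyl group and one hydrogen, and N6 bears an amino group. In the step, C9-C5 breaks and N3-H3 breaks, C9-N3 rises to a double bond, and C4-N6 drops to a single bond. The new bonds C5-C4 and H3-N6 belong to `C[CH2:5][CH:4](O)[NH:6]N`, in which C4 bears an ethyl group, the hydroxyl group, one hydrogen and N6, while N6 bears the former H3 and the amino group. The remaining atoms of the chain form `[NH:3]=[CH2:9]`, methanimine, with two hydrogens on C9 and one on N3.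

In this class two molecules meet at the saddle point; its barriers here are measured from the separated molecules, at B3LYP-D3(BJ)/def2-SVP, gas phase, on that level's own geometries and harmonic frequencies. The energy that vibrations keep at absolute zero, the zero-point energy, differs between starting point and saddle point: that difference is added to the electronic barrier. -3.1 kcal/mol: that is the correction of this step, whose barrier is 82.7 kcal/mol in electronic energy and 79.6 kcal/mol with zero-point energy. Among 91 steps of this class the correction runs from -3.0 kcal/mol to -0.1 kcal/mol in four cases of five, with -1.6 kcal/mol as its median; the step told here lies under that range. With 1.6 kcal/mol taken off, the electronic barrier met the barrier with zero-point energy within 1.5 kcal/mol in at least four of five counted steps; the same serves for a further step of the class. Checked on this step itself: 81.1 kcal/mol from the rule, 79.6 kcal/mol from the calculation, a distance of 1.5 kcal/mol, inside the margin; the margin is the greater distance from the median to an end of the range, so a step past the end nearer the median may still fall inside it.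

How often such an estimate holds was counted on some computed cases of the class; for further cases it may hold less often.

With the geometries unchanged, a better level, ωB97M-V/def2-TZVP, gives this step an electronic barrier of 94.3 kcal/mol.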